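Where between the starting molecules and the ring product does the transition state of this step lie? The step as drawn is `[CH:4]#[N+:5][CH2-:2].FC(F)(F)c1ccc([C:1]#[CH:8])cc1>>FC(F)(F)c1ccc([C:1]2=[CH:8][CH:4]=[N:5][CH2:2]2)cc1`. The step drawn here, read from left to right, is a 1,3-dipolar cycloaddition of a nitrile ylide to an alkyne. Partner A is `[CH:4]#[N+:5][CH2-:2]`, which bears C2, C4 and N5, and partner B is `[CH:8]#[C:1]c1ccc(C(F)(F)F)cc1`, which bears C1 and C8.

Partner A is a chain of three atoms, C4, N5 and C2, with a formal positive charge on N5 and a formal negative charge on C2, which is a methylene end. Partner B carries hydrogen on C8 and, on C1, a benzene ring with a trifluoromethyl group in the para position. The product contains a five-membered ring that holds one nitrogen atom. Two bonds form, C4-C8 and C2-C1, so the aryl-bearing carbon C1 ends up joined to the methylene end. C8-C1 and C4-N5 are each drawn as a triple bond on the left and as a double bond on the right, while N5-C2 is drawn as a single bond on both sides.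

How long are the two new bonds at the saddle point? The optimised structure there has lengths of 2.31 Å for C4-C8 and 2.61 Å for C2-C1 at the transition state. The path ends with C4-C8 measuring 1.46 Å at the product end of the path and C2-C1 measuring 1.51 Å.

Lengths alone leave open how much bonding has developed. By bond order is meant the Wiberg bond order in the IAO basis, by charge the IAO charge, at B3LYP-D3(BJ)/def2-SVP. The saddle point carries a C4-C8 bond order of 0.27 at the transition state and a C2-C1 bond order of 0.16. In terms of progress, C4-C8 has made 23% of its change in bond order, and C2-C1 has made 15% of its change in bond order. What of two of the older bonds next to them? The same structure has a C8-C1 bond order of 2.57 and an N5-C2 bond order of 1.51. For the pair of new bonds, the calculation yields a synchronicity of 0.80 at the transition state. The two forming bonds have made 19% of their change in bond order on average at the transition state, and the transition state is early. Along the whole route, the path runs in one stage.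

Which molecule gives electrons as the two approach? At the saddle point, partner A has given up 0.16 e of charge at the transition state, and partner B has taken up 0.16 e of charge at the transition state. Among the frontier orbitals, the gap from the HOMO of partner B to the LUMO of partner A at B3LYP-D3(BJ)/def2-SVP, 6.6 eV, is larger than the gap from the HOMO of partner A to the LUMO of partner B at B3LYP-D3(BJ)/def2-SVP, 4.1 eV.

What does it cost to bend each molecule into its shape at the saddle point? For the energies, what follows is electronic energy with zero-point energy at ωB97M-V/def2-TZVP on geometries from B3LYP-D3(BJ)/def2-SVP in the gas phase, with each barrier counted from the complex of the two partners, wherever nothing else is named. For the bending, the electronic distortion energy of partner B at B3LYP-D3(BJ)/def2-SVP in the gas phase, 5.9 kcal/mol, is smaller than that of partner A, 9.0 kcal/mol. Against this cost stands an electronic interaction energy of -10.1 kcal/mol between the two distorted partners at the transition state at B3LYP-D3(BJ)/def2-SVP in the gas phase.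

How high is the climb, then? The computed profile has an 11.2 kcal/mol barrier at ωB97M-V/def2-TZVP//B3LYP-D3(BJ)/def2-SVP in the gas phase, in electronic energy with zero-point energy, above the complex of the two partners. And where does the step end? The computed step closes with a -87.0 kcal/mol reaction energy at ωB97M-V/def2-TZVP//B3LYP-D3(BJ)/def2-SVP in the gas phase, in electronic energy with zero-point energy, between the minima at the two ends of the path.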